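`CC(C)[N:5]=[N+:4]=[N-:9].C1[CH:8]=[CH:3]1`

Which bonds have to be made, and which have to lose order, among N5, N4, N9, C3 and C8 can be read off the labelled reaction `CC(C)[N:5]=[N+:4]=[N-:9].C1[CH:8]=[CH:3]1>>CC(C)[N:5]1[N:4]=[N:9][C@@H:3]2C[C@H:8]12`. As drawn, from left to right, this step is a 1,3-dipolar cycloaddition of an azide to an alkene. The azide is `CC(C)[N:5]=[N+:4]=[N-:9]`, and its three nitrogens form a chain from N5 through N4 to N9. N5 is the substituted end: besides N4 it carries the isopropyl group, a secondary carbon with two methyl groups on it. N4, the middle nitrogen, bears the formal positive charge and is bonded to N5 and N9 alone. N9 is the terminal nitrogen, with the formal negative charge and no substituent. The alkene is `[CH:3]1=[CH:8]C1`, cyclopropene, a three-membered carbon ring. Its double bond joins C3 and C8, each of which bears one hydrogen, and the third ring atom is an unlabelled methylene carbon bonded to both. Two bonds form: N5-C8 joins the substituted nitrogen to one alkene carbon, and N9-C3 joins the terminal nitrogen to the other. N5-N4 drops to a single bond, and C8-C3 drops to a single bond. N4-N9 is drawn as a double bond on both sides of the arrow. No bond breaks as drawn: every pair of atoms bonded in the reactants stays bonded in the product. At the saddle point the reacting atoms form a ring of five atoms. The product, `CC(C)[N:5]1[N:4]=[N:9][C@@H:3]2C[C@@H:8]21`, is new by a five-membered ring of N5, N4, N9, C3 and C8, which shares C8-C3 with the three-membered ring of the alkene; its formal charges are gone, N5 now bears three single bonds, and C3 and C8 are stereocentres, each with its hydrogen. Counted from the separated molecules: electronic energies, gas phase, geometries from B3LYP-D3(BJ)/def2-SVP throughout. -6.2 kcal/mol: by so much this step's barrier moves from B3LYP/def2-SVP, 14.6 kcal/mol, to B3LYP-D3(BJ)/def2-SVP, 8.4 kcal/mol. For that change the class's median is -7.8 kcal/mol over 443 steps computed alike; eight of ten lie between -9.4 kcal/mol and -6.3 kcal/mol; this step lies over the upper end of that span. Add the class's median to a barrier at B3LYP/def2-SVP: in eight of ten or more of these steps the sum lay within 1.6 kcal/mol of the barrier at B3LYP-D3(BJ)/def2-SVP; on a next step of the class allow for as much. Held against this step: the sum, 6.8 kcal/mol, lies 1.6 kcal/mol from the barrier at B3LYP-D3(BJ)/def2-SVP, 8.4 kcal/mol: inside the allowance.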